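Start with what is drawn. The reactant `CN(C)/[CH:7]=[CH:4]/[CH2:3][CH2:6]/[CH:8]=[CH:9]/C` is an open chain with two double bonds, C7 to C4 and C8 to C9, joined through the two methylene carbons C3 and C6. C7 bears the dimethylamino group. C9 bears a methyl group. In the product `CN(C)[C@@H:7]([C@H:9](C)[CH:8]=[CH2:6])[CH:4]=[CH2:3]` these two substituted carbons are bonded to each other, and C3 and C6 have become the ends of two vinyl groups.

The bonds can be read off directly. C9-C7 forms. C6-C3 breaks. C8-C6 rises to a double bond and C3-C4 rises to a double bond. C9-C8 drops to a single bond and C4-C7 drops to a single bond. The reacting atoms form a ring of six at the transition state, in the chair shape.

From the structures alone, the forecaster reasoned that nothing outside this ring of changes is touched, so the path should run in one stage with no intermediate. The forecaster argued that groups on the two joining ends would stabilise the two allyl-like halves of the transition structure. It reasoned that the amino group would also weaken the bond between the methylenes, so the breaking bond was expected to change before the forming one. The forecaster thought that the product would give up the link between nitrogen and the double bond in return for a more substituted arrangement (a mistake, since both double bonds become less substituted), so on that premise the energies of the two ends should be close and the transition state should be central. The amino group was also expected to bring the barrier below that of the unsubstituted diene, though the forecaster judged that a group on a terminal carbon would help less than one on an inner carbon.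

Now the path itself, from the reactant end. Two conventions come in here: barriers are counted from the minimum at the reactant end of the path; unless something else is named they are given in electronic energy, in the gas phase, at B3LYP-D3(BJ)/def2-SVP, and by bond order is meant the Wiberg bond order in the IAO basis.

The place to look is the top of the climb, where both the old and the new carbon-carbon contact are partial. There, 51% into the stretch of the path in which the bonds change, the electronic energy at B3LYP-D3(BJ)/def2-SVP in the gas phase stands at 36.9 kcal/mol above the minimum at the reactant end of the path; C9-C7 is 2.17 Å long (bond order 0.41), C6-C3 is 2.30 Å long (0.33). What does the climb come to? The chair path has a barrier of 36.9 kcal/mol in electronic energy above the minimum at the reactant end of the path at B3LYP-D3(BJ)/def2-SVP in the gas phase. On the same geometries the second method returns a barrier of 43.1 kcal/mol in electronic energy above the minimum at the reactant end of the path at ωB97M-V/def2-TZVP//B3LYP-D3(BJ)/def2-SVP in the gas phase. On the height, the blind forecast of 30.0 kcal/mol for the barrier in electronic energy above the minimum at the reactant end of the path at B3LYP-D3(BJ)/def2-SVP in the gas phase lies 6.9 kcal/mol under the calculated value.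

Where along the stretch does the top sit? The transition state lies at 53% of the stretch of the path in which the bonds change. The blind forecast that the transition state would be central holds: judged by how far the bond changes have come, the transition state is central.

As for the sequence of the two sigma bonds, the forecast that C6-C3 would change before C9-C7 along the path has the numbers leaning in its favour: they put the breaking of C6-C3 ahead, though not by enough on every measure for a firm call.

Next, look toward the product end, at the distance between the two methylene carbons and at the contact between the two substituted carbons. In the calculation, 96% into the stretch of the path in which the bonds change, the electronic energy at B3LYP-D3(BJ)/def2-SVP in the gas phase stands at 21.8 kcal/mol above the minimum at the reactant end of the path; C9-C7 is 1.65 Å long (bond order 0.88), C6-C3 is 2.72 Å long (0.04).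

That leaves the overall form of the profile: the blind forecast that the path would run in one stage holds: the path runs in one stage.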